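Look at the board with me: `COc1ccc(/[CH:9]=[CH:4]/[CH2:2][O:8][CH:1]=[CH2:3])cc1>>COc1ccc([C@H:9]([CH2:3][CH:1]=[O:8])[CH:4]=[CH2:2])cc1`. The forecaster thought of a single concerted shift around the six atoms C1, O8, C2, C4, C9 and C3. The step drawn here, read from left to right, is a Claisen-type [3,3]-sigmatropic rearrangement of an allyl vinyl or allyl aryl ether, sulfide or amine.

What can you read off the drawing? C3-C9 forms and O8-C2 breaks. C1-O8 rises to a double bond and C3-C1 drops to a single bond. C2-C4 rises to a double bond and C4-C9 drops to a single bond. You also see a para-methoxyphenyl ring on C9.

What did the forecaster make of that ring? It pictured a transition state of dissociated character, with an allyl-like half and an enolate-like half. The forecaster expected the ring to conjugate with the allylic half and to spread the partial charge and radical character there. That effect should stabilise the stretched arrangement and should push the geometry toward fragments. The forecaster expected a long C3-C9 distance and a moderately stretched O8-C2 bond. The methoxy group was thought to add a little donor strength.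

And the barrier? The forecaster reasoned that the reactant would lose part of its styrene-type conjugation as C9 saturates, and that this loss should work against the stabilisation. It judged that the net barrier should stay near that of an allyl vinyl ether without the ring, perhaps a little lower. The forecaster reasoned that the transition state would gain from the ring beyond what the product would gain. How far along should the saddle point lie? The forecaster concluded that the transition state should be central.

Now turn to the calculation. At the saddle point the six reacting atoms lie roughly as in the chair form of cyclohexane.

Start with the new bond. In the product you find C3-C9 measuring 1.54 Å at the product end of the path, and the saddle point has C3-C9 measuring 2.40 Å at the transition state. The forecast of 2.35 Å for C3-C9 is 0.05 Å shorter than the calculated value and counts as a hit.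

Next, the bond that breaks. The reactant has O8-C2 measuring 1.43 Å at the reactant end of the path, and the optimised saddle point has O8-C2 measuring 2.01 Å at the transition state. The forecast of 1.95 Å for O8-C2 is 0.06 Å shorter than the calculated value and counts as a hit.

You need a scale for the next question: bond orders are Wiberg bond orders in the IAO basis and charges are IAO charges, at B3LYP-D3(BJ)/def2-SVP. How far has each bond come? The forming bond shows a bond order of 0.29 for C3-C9 at the transition state, and the breaking one shows a bond order of 0.36 for O8-C2. C3-C9 has covered 29% of the way to its product bond order, and O8-C2 has covered 61% of the way to its product bond order. On average the two forming and breaking bonds stand at 45% of their change in bond order. The blind forecast that the transition state would be central holds: this is a central transition state.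

What about the rest of the ring? Around the oxygen you see a bond order of 1.43 for C1-O8 at the transition state and a bond order of 1.51 for C3-C1. On the allyl side you see a bond order of 1.46 for C2-C4 and a bond order of 1.43 for C4-C9.

What motion carries the system across? The saddle point has a single imaginary frequency of 391i cm-1. Of the stretching of the two forming and breaking bonds in the imaginary mode, O8-C2 makes up 59%. The computed structure also carries a synchronicity of 0.65 at the transition state. How does the path run? The path has a single stage, and along the path O8-C2 changes before C3-C9.

Now the energies. Unless something else is named, an energy here is a free energy (low modes after Grimme, 1 atm) at ωB97M-V/def2-TZVP on geometries from B3LYP-D3(BJ)/def2-SVP in the gas phase and a barrier is counted from the minimum at the reactant end of the path. Where does the step end? The calculation arrives at a reaction energy that comes to -14.4 kcal/mol in free energy (low modes after Grimme, 1 atm) between the minima at the two ends of the path at ωB97M-V/def2-TZVP//B3LYP-D3(BJ)/def2-SVP in the gas phase.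

And how high is the pass? The saddle point stands at a barrier of 31.5 kcal/mol in free energy (low modes after Grimme, 1 atm) above the minimum at the reactant end of the path at ωB97M-V/def2-TZVP//B3LYP-D3(BJ)/def2-SVP in the gas phase. The blind forecast of 27.5 kcal/mol for the barrier in free energy (low modes after Grimme, 1 atm) above the minimum at the reactant end of the path at ωB97M-V/def2-TZVP//B3LYP-D3(BJ)/def2-SVP in the gas phase lies 4.0 kcal/mol under the calculated value.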